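Start with what sits where, as drawn. The sulfine `C[C:1](C)=[S+:9][O-:5]` has a central sulfur, S9, with a formal plus charge, double-bonded to C1 and single-bonded to O5, which holds the formal minus charge. C1 carries two methyl groups and no hydrogen. O5 has no other neighbour besides S9. The alkyne `C[C:2]#[C:4]C=O` is internal: C2 carries a methyl group, C4 carries an aldehyde group, and the triple bond joins these two carbons. One alkyne carbon therefore has a carbonyl group right next to it, and the other has a methyl group.

Written out, the step is `C[C:1](C)=[S+:9][O-:5].C[C:2]#[C:4]C=O>>C[C:1]1(C)[S:9][O:5][C:2](C)=[C:4]1C=O`.

The step drawn here, read from left to right, is a 1,3-dipolar cycloaddition of a sulfine (a thiocarbonyl oxide) to an alkyne.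

Reading across the arrow, two bonds form: C1-C4 and O5-C2. Note the pairing. The dimethyl carbon C1 ends up joined to the carbon with the aldehyde group, and O5 ends up joined to the carbon with the methyl group. C1-S9 drops to a single bond. C4-C2 drops to a double bond. The sulfur-oxygen link is drawn single on both sides of the arrow, so the drawing alone gives it no change. No hydrogen moves, and the methyl groups and the aldehyde group keep their own bonds as drawn.

The product `C[C:2]1=[C:4](C=O)[C:1](C)(C)[S:9][O:5]1` is a five-membered ring, running C1, S9, O5, C2, C4 and back to C1. Its formal charges are gone: S9 and O5 both stand neutral in the drawing. C1 is now a ring carbon with four single bonds, to its two methyl groups, to S9 and to C4. C2 keeps its methyl group and C4 keeps its aldehyde group, with the double bond between them inside the ring.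

At the saddle point, the reacting atoms C1, S9, O5, C2 and C4 form a ring of five atoms. The question to keep in mind for this step: how far have C1-C4 and O5-C2 come by the time the path crosses that saddle point?

How far a bond has come means the share that it has made of its change in Wiberg bond order between the path's two ends; energies are electronic, at B3LYP-D3(BJ)/def2-SVP, in the gas phase, counted from the complex of the two partners. This step's barrier is 18.8 kcal/mol and its reaction energy -55.3 kcal/mol. At the saddle point C1-C4 measures 2.62 Å (bond order 0.18) and O5-C2 measures 1.76 Å (bond order 0.52). 32%: so far, on the mean, the two forming bonds have come at the saddle point; over 405 steps of the class, computed alike, the median is 30%, and the middle eight tenths run from 28% to 31%: this step lies at the upper edge of that span, within a point of its end. Halved at the median of their reaction energies, -57.5 kcal/mol, these steps show a median of 29% at the saddle points of the more downhill half and of 30% in the other half: within a point of each other: in this class the two halves do not part; this step is of the less downhill half. Beside two other classes computed alike, from the most downhill on, each with its median reaction energy and the median of how far the bonds have come at its saddle points: this step's class, 405 steps: -57.5 kcal/mol, 30%; a [3,3]-sigmatropic rearrangement of an allylic cyanate or thiocyanate to an isocyanate or isothiocyanate, 162 steps: -29.8 kcal/mol, 38%; a [1,5]-sigmatropic shift of a silyl group around a cyclopentadiene ring, 152 steps: +1.4 kcal/mol, 51%. A next step of this step's class has 2 points to allow for around the class's median: eight of ten or more of its steps keep within that. A basis as small as def2-SVP describes oxidised sulfur poorly. With the geometries unchanged, a better level, ωB97M-V/def2-TZVP, gives this step a barrier of 26.1 kcal/mol and a reaction energy of -47.8 kcal/mol. At ωB97M-V/def2-TZVP the median reaction energy for this step's class would be about -50 kcal/mol in place of -57.5 kcal/mol.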